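Notes to self on one step, drawn with its labels: `FC(F)(F)[C:8]#[N+:3][O-:4].C[C:1](C)=[CH:7]C(=O)C(F)(F)F>>C[C:1]1(C)[O:4][N:3]=[C:8](C(F)(F)F)[C@@H:7]1C(=O)C(F)(F)F`.

The forecaster thought that the trifluoromethyl group on C8 would pull down the frontier orbitals of the molecule that carries it. It reasoned that the trifluoroacetyl group on C7 would leave the other molecule poor in electrons too.

As drawn, from left to right, this step is a 1,3-dipolar cycloaddition of a nitrile oxide to an alkene.

Partner A is `[O-:4][N+:3]#[C:8]C(F)(F)F`, which bears N3, O4 and C8, and partner B is `C[C:1](C)=[CH:7]C(=O)C(F)(F)F`, which bears C1 and C7.

Reading the drawing slowly: partner A ends in C8 on one side and O4 on the other, with N3 between them. Partner B has its double bond between C1 and C7. C1 carries two methyl groups, while C7 carries one hydrogen and the trifluoroacetyl group. The drawing has C8-C7 and O4-C1 as the two new bonds, and C7-C1 drops to a single bond, while C8-N3 drops from a triple to a double bond. The product is a five-membered ring, built from one oxygen, one nitrogen and three carbons.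

Now the rest of the forecast. The forecaster expected the two frontier interactions to be of like weight. The two methyl groups on C1 should add resistance and slow the step. The forecaster judged that these points would fix one value for the barrier, counted from the complex of the two partners.

For the geometry, the forecaster assumed that both new bonds would be partly formed at the saddle point. The forecaster reasoned that C8-C7 would be the shorter and further advanced of the two, with the acyl group on C7 helping it along. It expected O4-C1 to be the longer bond at the carbon with the two methyl groups. The forecaster concluded that the transition state would be central despite the uneven progress of the two bonds.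

Now the calculation. What does the saddle point look like? The reacting atoms form a ring of five atoms, and the shape is s-cis: the carbonyl group on C7 has its oxygen on the same side of its bond to C7 as the double bond C7-C1.

The optimised structure has a C8-C7 distance of 2.26 Å at the transition state. The forecast of 2.15 Å for C8-C7 turned out 0.11 Å too short, which counts as a hit.

At the oxygen end, the computed structure shows an O4-C1 distance of 2.30 Å. The forecast of 2.40 Å for O4-C1 turned out 0.10 Å too long, which counts as a hit.

The finished ring has a C8-C7 distance of 1.51 Å at the product end of the path and an O4-C1 distance of 1.48 Å.

Bond orders are Wiberg bond orders in the IAO basis and charges are IAO charges, at B3LYP-D3(BJ)/def2-SVP. For the two new bonds the saddle point carries a C8-C7 bond order of 0.27 at the transition state and an O4-C1 bond order of 0.21. The bonds that the partners bring with them show a C8-N3 bond order of 2.11, a C7-C1 bond order of 1.47 and an O4-N3 bond order of 1.44. In terms of progress, C8-C7 stands at 27% of its change in bond order, and O4-C1 stands at 24% of its change in bond order. The two forming bonds have made 26% of their change in bond order on average, with a synchronicity of 0.94 at the transition state. The blind forecast that the transition state would be central does not hold: this is an early transition state. Along the path the bonds change in one stage.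

What about the frontier orbitals of the two partners? Partner A has the HOMO of partner A at -8.3 eV at B3LYP-D3(BJ)/def2-SVP and the LUMO of partner A at -0.9 eV at B3LYP-D3(BJ)/def2-SVP. Partner B has the HOMO of partner B at -7.5 eV at B3LYP-D3(BJ)/def2-SVP and the LUMO of partner B at -2.3 eV at B3LYP-D3(BJ)/def2-SVP. Crossing between the two molecules, the gap from the HOMO of partner B to the LUMO of partner A at B3LYP-D3(BJ)/def2-SVP, 6.6 eV, is larger than the gap from the HOMO of partner A to the LUMO of partner B at B3LYP-D3(BJ)/def2-SVP, 6.0 eV.

Where does the charge go? On the level of whole molecules, partner A has taken up 0.05 e of charge at the transition state, and partner B has given up 0.05 e of charge at the transition state. Atom by atom, the dipole carbon runs from -0.07 e on C8 at the reactant end of the path to -0.03 e on C8 at the transition state. The dipole oxygen runs from -0.32 e on O4 at the reactant end of the path to -0.29 e on O4 at the transition state.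

Last come the energies. What follows is electronic energy at ωB97M-V/def2-TZVP on geometries from B3LYP-D3(BJ)/def2-SVP in the gas phase, with each barrier counted from the complex of the two partners, wherever nothing else is named. The whole step comes with a reaction energy of -46.2 kcal/mol between the minima at the two ends of the path, in electronic energy at ωB97M-V/def2-TZVP//B3LYP-D3(BJ)/def2-SVP in the gas phase.

How high is the saddle point?

The barrier in electronic energy above the complex of the two partners in the gas phase, always with the saddle point and the minima on both sides as optimised at B3LYP-D3(BJ)/def2-SVP, comes to 14.7 kcal/mol at B3LYP-D3(BJ)/def2-SVP, 19.9 kcal/mol at M06-2X/def2-TZVP, 17.4 kcal/mol at ωB97X-D/6-311+G(d,p), 19.0 kcal/mol at ωB97X-D/def2-TZVP and 17.2 kcal/mol at ωB97M-V/def2-TZVP. The blind forecast of 15.5 kcal/mol for the barrier in electronic energy above the complex of the two partners at ωB97M-V/def2-TZVP//B3LYP-D3(BJ)/def2-SVP in the gas phase turned out 1.7 kcal/mol too low, which counts as a hit.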